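What could the forecaster see of this step, and what not? The drawn structures and the bonds that change lay open to it; no energy and no distance of the calculation did. The reaction as drawn is `[NH2+:8](CCC)[C@:10](OCC(F)(F)F)([O-:9])c1cc(-c2cc[nH]c2)n[nH]1.[O:7]=[c:11]1cccc[nH:5]1>>[nH]1ccc(-c2n[nH]c([C@:10]([NH:8]CCC)([OH:9])OCC(F)(F)F)c2)c1.c1[c:11]([OH:7])[n:5]ccc1`.

What can be read off this drawing? In the substrate C10 carries four groups: N8, O9, a trifluoroethoxy group and a five-membered ring with two adjacent nitrogens, which bears a second five-membered ring. N8 has a formal positive charge and O9 a formal negative one. The pyridone is a six-membered ring with H5 on N5 and O7 on C11. Between the two sides, N8-H8 and N5-H5 break, while O9-H5 and H8-O7 form. On the right, the former H5 sits on O9, the former H8 sits on O7, and neither product shows a formal charge. The drawing shows a proton relay via 2-pyridone which converts a zwitterionic tetrahedral adduct into the neutral one.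

What has to be known lies beyond the drawing: how high the barrier is, and where H8 and H5 stand at the saddle point. A forecast can only reason toward both from the structures.

The forecaster reasoned that charge separation across a single carbon would be very costly in the gas phase. It expected a reactant high in energy for that reason. It judged O9 to be by far the strongest base present, even with the trifluoroethoxy group and the electron-poor pyrazole softening it a little. The forecaster expected O9 to hold H5 tightly in a short contact. It thought the ammonium a good acid and the carbonyl oxygen of the pyridone a decent acceptor. It pictured a roomy ring of contacts, nearly linear at both hydrogens. The forecaster concluded that the barrier should demand little beyond the shortening of those two contacts. It expected the loss of zero-point energy in the stretching modes to flatten the barrier further. For the geometry it reasoned that the driving force should lie at O9, so the proton going there should be the further advanced. The forecaster expected H5 to be closer to O9 than to N5 at the saddle. It expected H8 to be mainly on N8, with a longer contact to O7.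

Only numbers can test this, and numbers need a stated origin. Both energies and geometries stem from OrbMol v2, which is a neural network potential. Energies are gas-phase free energy (Grimme's treatment of low modes, at 298 K and 1 atm), measured from the reactant-side minimum; at the reactant end the molecules form a single complex.

How high is the barrier, then? The calculation shows a barrier of 2.1 kcal/mol. The blind forecast of 2.5 kcal/mol for the barrier came out 0.4 kcal/mol too high. And what separates the two sides in energy? The step carries a -2.3 kcal/mol reaction energy, between the two end minima, where the products lie together as one complex. One conformer and arrangement of the partners was followed, and a lower one may exist.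

The next question needs a term fixed: the Wiberg bond orders were taken from GFN2-xTB. How far have the bonds to hydrogen changed at the saddle point? The computation gives N8-H8 with a bond order of 0.61 at the saddle point and N5-H5 with a bond order of 0.36. Beside them stand O9-H5 with a bond order of 0.51 and H8-O7 with a bond order of 0.27. Two carbon-oxygen bonds belong in the same picture, with O9-C10 with a bond order of 1.11 and O7-C11 with a bond order of 1.35.

Distances come next, and a distance needs a reference. The optimised reactant has N8-H8 at 1.05 Å in the path's first minimum and N5-H5 measuring 1.05 Å in the path's first minimum. The product has O9-H5 measuring 0.99 Å at the end of the path. Where does H5 stand at the saddle point? The computed structure has O9-H5 measuring 1.15 Å in the transition state. The guess of 1.20 Å for O9-H5 ended up 0.05 Å too long. And on the nitrogen side? Here N5-H5 at the saddle, 1.35 Å, is longer than N8-H8, 1.15 Å. One distance remains, and its reference is the product, with H8-O7 at 1.00 Å in the path's last minimum. What separates H8 from O7 at the transition state? The answer is H8-O7 measuring 1.38 Å in the transition state. The guess of 1.40 Å for H8-O7 lay 0.02 Å too long. The potential mimics ωB97M-V with def2-TZVPD. The energy of the saddle point was lowered by three tenths of a kcal/mol, a correction fitted to DFT on similar steps.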